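Notes for later, this reaction: `C[N:9](C)[C:1][CH2:8]F>>C[N:9](C)/[CH:1]=[CH:8]\F`. On the left, C1 carries a dimethylamino group through N9, and its one other neighbour is C8, so C1 is drawn with two bonds and bears no hydrogen. C8, right next to it, is a saturated carbon with four neighbours: C1, a fluorine, H8 and a second, unnamed hydrogen. N9 has its two methyl groups and C1 as neighbours. No formal charge is drawn on any atom, and the reactant has no ring.

The step drawn here, read from left to right, is a 1,2-shift of hydrogen in a singlet carbene.

The atoms to watch are C1, C8 and H8. The same atoms stand on both sides of the arrow, so reactant and product are isomers, and this is one molecule on its own with no partner. H8-C8 breaks and H8-C1 forms, in the same step. C8-C1 rises to a double bond. That makes one bond formed, one broken and one with a new drawn order. The fluorine stays on C8 and the unnamed hydrogen stays there as well, and the two methyl groups stay on N9. H8 starts on the fluorine-bearing carbon and ends on the nitrogen-bearing carbon.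

What is new in the product, `C[N:9](C)/[CH:1]=[CH:8]\F`, is the carbon-carbon double bond: C1 now bears N9 and the former H8, and C8 bears the fluorine and one hydrogen. The double bond is drawn with N9 and the fluorine on the same side.

B3LYP-D3(BJ)/def2-SVP, gas phase, for energies, geometries and harmonic frequencies alike; in this class one molecule passes through the saddle point, and both barriers count from the reactant at its lowest located minimum.

Added here is the change in zero-point energy, the energy that a molecule's vibrations keep even at absolute zero.

A correction of -2.7 kcal/mol leads from 26.2 kcal/mol in electronic energy to 23.5 kcal/mol with zero-point energy.

Over 117 counted reactions of the class: a median of -2.0 kcal/mol, -2.6 kcal/mol to -1.6 kcal/mol for four in five.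

Among these reactions a correction of -2.0 kcal/mol brought the electronic barrier to the one with zero-point energy, within a margin of 0.6 kcal/mol, in at least four cases in five.

26.2 kcal/mol less 2.0 kcal/mol leaves 24.2 kcal/mol; computed: 23.5 kcal/mol; the gap, 0.7 kcal/mol, lies outside the margin.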